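`O=[N+]([O-])/[CH:9]=[CH:8]/[CH:6]=[CH2:1].CNC(=O)[CH:4]=[CH2:5]`

Two carbon-carbon bonds have to be made: C1-C4 forms, and C9-C5 forms. The carbon-carbon bond C1-C6 drops to a single bond, as do C8-C9 and C4-C5, while C6-C8 rises to a double bond. No bond breaks outright.

Which molecules bring these atoms? The nitro-substituted diene `[CH2:1]=[CH:6]/[CH:8]=[CH:9]/[N+](=O)[O-]` carries C1, C6, C8 and C9, with the nitro group on C9. The methylamide `[CH2:5]=[CH:4]C(=O)NC` carries C4 and C5, with the amide carbonyl on C4. Written with labels, the step is `O=[N+]([O-])/[CH:9]=[CH:8]/[CH:6]=[CH2:1].CNC(=O)[CH:4]=[CH2:5]>>CNC(=O)[C@H:4]1[CH2:1][CH:6]=[CH:8][C@@H:9]([N+](=O)[O-])[CH2:5]1`.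

What does the product look like? In `CNC(=O)[C@H:4]1[CH2:1][CH:6]=[CH:8][C@@H:9]([N+](=O)[O-])[CH2:5]1` a ring of six carbon atoms has closed, with the amide group on C4 and the nitro group on C9.

What shape does the saddle point have? There the reacting atoms form a ring of six atoms, the diene is s-cis, and the approach is endo. This saddle point and the minima on both sides were optimised at B3LYP-D3(BJ)/def2-SVP; every other level named below is a single point on those geometries.

How high is the barrier, and how does its value depend on the level chosen? A convention is needed before any energy appears: the level is B3LYP-D3(BJ)/def2-SVP in the gas phase and the energies are given in electronic energy, unless something else is named; a barrier is counted from the separated molecules.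

What does a change to the plain hybrid with the Pople basis do? In the calculation, going from B3LYP-D3(BJ)/def2-SVP to B3LYP/6-31G(d)//B3LYP-D3(BJ)/def2-SVP, in electronic energy in the gas phase, raises the barrier, counted from the separated molecules, by 11.1 kcal/mol.

What about another hybrid in the same basis set as the geometry? Here going from B3LYP-D3(BJ)/def2-SVP to PBE0-D3(BJ)/def2-SVP//B3LYP-D3(BJ)/def2-SVP, in electronic energy in the gas phase, lowers the barrier, counted from the separated molecules, by 1.8 kcal/mol.

And with that hybrid in the triple-zeta basis? For this saddle point, going from B3LYP-D3(BJ)/def2-SVP to PBE0-D3(BJ)/def2-TZVP//B3LYP-D3(BJ)/def2-SVP, in electronic energy in the gas phase, raises the barrier, counted from the separated molecules, by 1.9 kcal/mol.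

The range-separated level remains. For it, going from B3LYP-D3(BJ)/def2-SVP to ωB97X-D/def2-TZVP//B3LYP-D3(BJ)/def2-SVP, in electronic energy in the gas phase, raises the barrier, counted from the separated molecules, by 8.3 kcal/mol.

Which barriers stand behind these shifts? The geometry's own level yields a barrier of 9.9 kcal/mol in electronic energy above the separated molecules at B3LYP-D3(BJ)/def2-SVP in the gas phase.

The single points come next, in the same sequence. The computed values are a barrier of 20.9 kcal/mol in electronic energy above the separated molecules at B3LYP/6-31G(d)//B3LYP-D3(BJ)/def2-SVP in the gas phase and then a barrier of 8.1 kcal/mol in electronic energy above the separated molecules at PBE0-D3(BJ)/def2-SVP//B3LYP-D3(BJ)/def2-SVP in the gas phase.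

The two triple-zeta single points yield a barrier of 11.7 kcal/mol in electronic energy above the separated molecules at PBE0-D3(BJ)/def2-TZVP//B3LYP-D3(BJ)/def2-SVP in the gas phase and a barrier of 18.2 kcal/mol in electronic energy above the separated molecules at ωB97X-D/def2-TZVP//B3LYP-D3(BJ)/def2-SVP in the gas phase.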